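The forecaster thought at once of a cycloaddition that would join a four-carbon chain to a two-carbon alkene. The whole change as drawn is `Br/[CH:7]=[CH:6]/[CH:8]=[CH2:2].O=C(C(F)(F)F)[CH:5]=[CH2:1]>>O=C(C(F)(F)F)[C@@H:5]1[C@H:7](Br)[CH:6]=[CH:8][CH2:2][CH2:1]1`. To fix the names, partner A is `[CH2:2]=[CH:8]/[CH:6]=[CH:7]/Br`, which bears C2, C6, C7 and C8, and partner B is `[CH2:1]=[CH:5]C(=O)C(F)(F)F`, which bears C1 and C5. Read off the drawing, C2-C1 forms and C7-C5 forms, so a six-membered carbon ring closes. C7 carries the bromine. C5 carries the ketone group with its trifluoromethyl group, and C1 is a plain methylene end.

The forecaster reasoned that the trifluoromethyl group would pull electron density out through the carbonyl group, and that this should make the alkene a strong acceptor. It reasoned, probably mistakenly, that bromine would make C7 the more nucleophilic end of the chain; that end is more likely C2. The forecaster mistook C5 for the electrophilic carbon of the alkene, which in this enone is the β carbon C1, so it expected C7-C5 to close ahead of the other new bond. By the same mistake, the forecaster thought C1 would be the weaker electrophilic site, though it is the stronger, so it expected C2-C1 to be the longer contact at the top of the climb. With a strongly accepting alkene, and with the climb counted from the free molecules, the barrier should in the forecaster's view be easy to cross. The forecaster argued that an energy-releasing reaction with long forming bonds should have an early transition state.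

Now to the optimised saddle point, where the reacting atoms form a ring of six atoms in the endo shape, with the ketone's carbonyl group s-cis to the reacting double bond beside it. The methylene-to-methylene contact comes out with C2-C1 at 2.00 Å at the transition state. The forecast of 2.52 Å for C2-C1 was 0.52 Å too long. For the carbon that carries the bromine, the same structure has C7-C5 at 2.83 Å. For this second contact, the forecast of 2.18 Å for C7-C5 was 0.65 Å too short. Once the ring is closed, the path arrives at C2-C1 at 1.53 Å at the product end of the path and C7-C5 at 1.53 Å.

Lengths are one way to see how the two ends differ; the sharing of electrons is another. A word on the bookkeeping: the charges are IAO charges and the bond orders are of Wiberg's kind, in the IAO basis. By that count, the bond order of C2-C1 at the transition state, 0.50, is larger than that of C7-C5, 0.13. Followed along the whole path, along the path C2-C1 changes before C7-C5, and the path runs in two stages through a single transition state, with no minimum between them. Electrons also move between the two molecules on the way up: partner A has given up 0.18 e of charge at the transition state.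

What does the climb cost? For the energies, the level is B3LYP-D3(BJ)/def2-SVP in the gas phase and the energies are given in electronic energy, unless something else is named; a barrier is counted from the separated molecules. On the orbital side, the gap from the HOMO of partner A to the LUMO of partner B, 3.8 eV, is smaller than the gap from the HOMO of partner B to the LUMO of partner A, 6.6 eV. Bending the two molecules into the shapes they have at the saddle point has its price, and the electronic distortion energy of partner B at B3LYP-D3(BJ)/def2-SVP in the gas phase, 12.6 kcal/mol, is smaller than that of partner A, 14.8 kcal/mol. Against that cost stands an electronic interaction energy of -22.4 kcal/mol between the two distorted partners at the transition state at B3LYP-D3(BJ)/def2-SVP in the gas phase. The calculation arrives at a barrier in electronic energy above the separated molecules at B3LYP-D3(BJ)/def2-SVP in the gas phase that comes to 4.9 kcal/mol. On this height, the blind forecast of 13.0 kcal/mol for the barrier in electronic energy above the separated molecules at B3LYP-D3(BJ)/def2-SVP in the gas phase was 8.1 kcal/mol too high. For the finished ring the calculation finds a reaction energy in electronic energy between the separate, relaxed molecules of the two sides at B3LYP-D3(BJ)/def2-SVP in the gas phase that comes to -47.7 kcal/mol.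

That leaves the question of where on the path the saddle point sits. Counted over both new bonds, the two forming bonds have made 30% of their change in bond order on average at the transition state. The blind forecast that the transition state would be early holds: the saddle point is early. This step's barrier is better taken from ωB97M-V/def2-TZVP, which on the same geometries gives 12.9 kcal/mol.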